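`O=C[C:3]([CH:1]=[CH2:4])=[CH2:5].C1CC[C:9](=[S:2])C1>>O=C[C:3]1=[CH:1][CH2:4][S:2][C:9]2(CCCC2)[CH2:5]1`

`C[C:3]([CH:1]=[CH2:4])=[CH2:5].C1CC[C:9](=[S:2])C1>>C[C:3]1=[CH:1][CH2:4][S:2][C:9]2(CCCC2)[CH2:5]1`

As drawn, from left to right, either reaction is a hetero-Diels-Alder reaction of a diene with a thiocarbonyl compound.

In both the formyl member and the methyl member the thiocarbonyl partner is the same molecule, cyclopentanethione, a ring of five carbon atoms with sulfur doubly bonded to one of them. Its thiocarbonyl carbon is C9 and its sulfur is S2. The other partner in each is a butadiene chain of four carbon atoms, with double bonds C5-C3 and C1-C4 joined through the single bond C3-C1. In both reactions two bonds form, C5-C9 and C4-S2, and no bond breaks as drawn. C9-S2 drops to a single bond, C5-C3 drops to a single bond, C1-C4 drops to a single bond, and C3-C1 rises to a double bond. The one group that is changed stands on C3: a formyl group in the formyl member, a methyl group in the methyl member, whose diene is isoprene. C3 is an inner carbon of the diene; it forms no new bond itself and stands next to C5, an atom that does. Each product contains a new ring of six atoms, one of them sulfur, spiro-joined to the five-membered carbocycle. C9 is the spiro centre, and C3, now a ring atom, still carries the group.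

The two barriers have the same kind of zero: the separated molecules; a gap is called only where it is larger than 1.0 kcal/mol; the energies at both levels rest on the geometries optimised at B3LYP-D3(BJ)/def2-SVP; the kind of energy and the medium stay the same throughout: electronic energy, in the gas phase.

The barriers at B3LYP/def2-SVP are 18.2 kcal/mol for the formyl member and 21.1 kcal/mol for the methyl member: the two lie 2.9 kcal/mol apart, and the formyl member has the lower barrier.

The formyl member comes to a barrier of 7.2 kcal/mol at B3LYP-D3(BJ)/def2-SVP, the methyl member to one of 9.9 kcal/mol, a gap of 2.7 kcal/mol with the formyl member as the lower.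

From B3LYP/def2-SVP to B3LYP-D3(BJ)/def2-SVP the formyl member's barrier moves by -11.0 kcal/mol and the methyl member's by -11.2 kcal/mol; taken as the methyl member's barrier less the formyl member's, the gap is +2.9 kcal/mol at B3LYP/def2-SVP and +2.7 kcal/mol at B3LYP-D3(BJ)/def2-SVP, a move of 0.2 kcal/mol.

Over 80 counted pairs, made of 107 reactions of this class, a barrier's move has a median size of 11.7 kcal/mol, a gap's move one of 0.5 kcal/mol, and eight of ten gaps move by no more than 1.2 kcal/mol; taken over the 46 pairs whose gap is called at B3LYP/def2-SVP: the same order at B3LYP-D3(BJ)/def2-SVP in 38, the other order in 1, too close to call in 7; this pair is among those counted.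

With a further pair of the class in view, the estimate of the gap at B3LYP-D3(BJ)/def2-SVP is the gap at B3LYP/def2-SVP, to within 1.2 kcal/mol in eight cases of ten; a barrier by itself moves by 11.7 kcal/mol in the median, at least twice as far as a gap (0.5 kcal/mol); what is counted is what the change of level does to a pair's gap, not the error of either level.

This pair's gap moves by 0.2 kcal/mol, within the allowance of 1.2 kcal/mol; the order of the two holds, with the formyl member the lower at B3LYP/def2-SVP as at B3LYP-D3(BJ)/def2-SVP.

How often such an estimate holds was counted on some computed cases of the class; for further cases it may hold less often.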